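`O=[C:2]1[CH2:8]/[C:7](=C\OC(F)(F)F)[O:6]1>>O=[C:2]=[O:6].FC(F)(F)OC=[C:7]=[CH2:8]`

`CC(C)O/C=[C:7]1\[CH2:8][C:2](=O)[O:6]1>>CC(C)OC=[C:7]=[CH2:8].O=[C:2]=[O:6]`

One class holds both reactions shown: taken from left to right as drawn, either one is a loss of carbon dioxide from a 4-alkylidene beta-lactone to an allene.

In both the trifluoromethoxy member and the isopropoxy member, the left-hand side is a single molecule built on a four-membered ring of C2, C8, C7 and O6. C2 carries a carbonyl oxygen outside the ring, and C7 is double-bonded to a methine carbon outside the ring. The right-hand side of each member holds two molecules: carbon dioxide, made up of C2, O6 and the carbonyl oxygen, and an allene, whose three-carbon chain runs from C8 through C7 to the methine carbon. On the right-hand side, C8-C2 is lost and O6-C7 is lost, so the ring is gone. C8-C7 rises to a double bond, and C2-O6 rises to a double bond. The one changed group is the trifluoromethoxy group in the trifluoromethoxy member and the isopropoxy group in the isopropoxy member. On the left-hand side it stands on the methine carbon, one carbon removed from C7. On the right-hand side it stands in the allene, on the same carbon, which is the chain end bonded to C7, with C8 at the opposite end.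

A difference of 1.0 kcal/mol or less is too close to call; above that, the lower reaction energy is the more negative or less positive one; only the level changes; the reaction energies stay electronic and in the gas phase; structures are not part of the comparison: reactants and products are those optimised at B3LYP-D3(BJ)/def2-SVP for both levels; one definition serves both members: right-hand side less left-hand side, taken between the separate, relaxed molecules of the two sides.

At B3LYP/def2-SVP, -2.3 kcal/mol is computed as the reaction energy of the trifluoromethoxy member, -2.9 kcal/mol as that of the isopropoxy member; neither is named as the lower, since 0.6 kcal/mol is too close to call.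

The trifluoromethoxy member's reaction energy at B3LYP-D3(BJ)/def2-SVP amounts to 0.6 kcal/mol, the isopropoxy member's to -0.8 kcal/mol, so that the isopropoxy member lies 1.4 kcal/mol lower.

On paper, the isopropoxy member's reaction forwards and the trifluoromethoxy member's backwards add up to an exchange, whose energy is the isopropoxy member's reaction energy less the trifluoromethoxy member's.

The trifluoromethoxy member's reaction energy shifts by +2.9 kcal/mol between B3LYP/def2-SVP and B3LYP-D3(BJ)/def2-SVP; the isopropoxy member's shifts by +2.1 kcal/mol: the difference goes from -0.6 kcal/mol to -1.4 kcal/mol, a change of 0.8 kcal/mol.

For this class the count runs over 59 pairs, which draw on 50 reactions: the median shift of a reaction energy is 3.3 kcal/mol in size, the median change of a difference 0.2 kcal/mol; eight in ten differences change by 0.4 kcal/mol or less; ranking is possible at B3LYP/def2-SVP for 33 pairs: at B3LYP-D3(BJ)/def2-SVP the ranking comes out the same in 31, opposite in none, too close to call in 2; the pairs counted for the class include this pair.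

Given a further pair from this class, the difference at B3LYP/def2-SVP serves as the estimate at B3LYP-D3(BJ)/def2-SVP, to within 0.4 kcal/mol eight times out of ten; of the 33 ranked pairs the ranking survives in 31; single reaction energies are shifted at least twice as much, 3.3 kcal/mol against 0.2 kcal/mol in the median; the accuracy of either level is not what these counts test.

For this pair the rule is off by 0.8 kcal/mol, a miss outside the 0.4 kcal/mol that covers eight pairs in ten; and a ranking is possible at B3LYP-D3(BJ)/def2-SVP (the isopropoxy member lower) but not at B3LYP/def2-SVP.

How often such an estimate holds was counted on some computed cases of the class; for further cases it may hold less often.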